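Question: for the addition of `CC(=O)O` to `[H]/N=C(/C)N`, giving `CC(=O)N[C@](C)(N)O`, say which bonds change, where the transition state lies and in what sequence the new bonds are made.

The labelled reaction is `C[C:7](=O)[OH:2].[H]/[N:1]=[C:3](/C)N>>C[C:7](=O)[NH:1][C@:3](C)(N)[OH:2]`. In the acid, C7 is the carboxyl carbon. It carries a methyl group, a doubly bonded oxygen and the hydroxyl oxygen O2. In the amidine, C3 carries a methyl group and an amino group, and it is doubly bonded to N1, which bears one hydrogen. In the product N1 still has its hydrogen and O2 still has its own, so no bond to hydrogen appears among the changes.

Four bonds are involved. C7-N1 forms, which makes N1 an amide nitrogen. O2-C3 forms, which places the hydroxyl group on the former amidine carbon. C7-O2 breaks, so that the hydroxyl group leaves the acyl carbon as a unit. C3-N1 drops to a single bond. The atoms C7, N1, C3 and O2 make up a ring of four atoms in the transition state, and C3 becomes a carbon with four different groups: methyl, amino, hydroxyl and the acylated nitrogen.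

Three things are open. How high is the barrier? Where on the path does the highest point come? Do the two new bonds grow in one motion, or does one of them go before the other?

Two conventions are needed for what comes next. For the energies, barriers are counted from the complex of the two partners; unless something else is named they are given in electronic energy, in the gas phase, at B3LYP-D3(BJ)/def2-SVP. For the bonds, by bond order is meant the Wiberg bond order in the IAO basis.

Look now at the four-membered ring at the top of the path, and there at the distance from the acyl carbon to each of its two partners and at the distance from the hydroxyl oxygen to the amidine carbon. The calculation gives that at 43% of the stretch of the path in which the bonds change the electronic energy at B3LYP-D3(BJ)/def2-SVP in the gas phase is 43.9 kcal/mol above the complex of the two partners, with C7-N1 at 1.55 Å (bond order 0.79), O2-C3 at 2.09 Å (0.24), C7-O2 at 1.83 Å (0.45). As for the location of the saddle point, the transition state comes at 43% of the stretch of the path in which the bonds change. The climb to it comes out as a barrier of 43.9 kcal/mol in electronic energy above the complex of the two partners at B3LYP-D3(BJ)/def2-SVP in the gas phase. A single-point energy on the same geometry gives a barrier of 44.3 kcal/mol in electronic energy above the complex of the two partners at ωB97M-V/def2-TZVP//B3LYP-D3(BJ)/def2-SVP in the gas phase.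

The question of sequence concerns the two new bonds of the ring. According to the calculation, along the path C7-N1 changes before O2-C3.

What remains is the product end. There the things to look at are the amide link at N1, the hydroxyl group in its new place on C3, and the gap that has opened between the acyl carbon and the oxygen it once held. The calculation gives that at 99% of the stretch of the path in which the bonds change the electronic energy at B3LYP-D3(BJ)/def2-SVP in the gas phase is 4.7 kcal/mol above the complex of the two partners, with C7-N1 at 1.39 Å (bond order 1.14), O2-C3 at 1.43 Å (0.92), C7-O2 at 2.65 Å (0.01).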